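`CC[C:3]#[N+:2][CH2-:4].c1csc([C:1]#[CH:5])c1`

Student: When the group on C1 of the alkyne is changed, what else changes from member to member along with the barrier?

Tutor: Start with the bonds that have to be made, C3-C1 and C4-C5, and read them off one member as drawn, the 2-thienyl one: `CC[C:3]#[N+:2][CH2-:4].c1csc([C:1]#[CH:5])c1>>CC[C:3]1=[N:2][CH2:4][CH:5]=[C:1]1c1cccs1`. Both form in the same step as drawn, and the drawing shows no bond that breaks. One partner stays the same throughout, `[CH2-:4][N+:2]#[C:3]CC`. In it C4 is a methylene end with a formal negative charge, N2 bears a formal positive charge, and C3 carries an ethyl group. The other partner is a terminal alkyne, here `[CH:5]#[C:1]c1cccs1`, with hydrogen on C5 and the varying group on C1. C1-C5 is drawn as a triple bond in the alkyne and as a double bond in the product, `CC[C:3]1=[N:2][CH2:4][CH:5]=[C:1]1c1cccs1`, and N2-C3 likewise goes from a triple to a double bond. Walk round the new ring in that product and you pass C3, N2, C4, C5 and C1, then return to C3. Every product in the series holds a five-membered ring with one nitrogen in it, and no formal charge remains.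

What differs sits on C1 alone, directly on one of the atoms that takes up a new bond, while C5 bears its hydrogen in every member. The atom bonded to C1 sorts the members into three groups as drawn. In four of them it is a ring carbon: the 2-thienyl member, the 2-pyridyl member with `C#Cc1ccccn1`, the 3-pyridyl member with `C#Cc1cccnc1` and the 4-fluorophenyl member with `C#Cc1ccc(F)cc1`. In the isopropyl member, with `C#CC(C)C`, it is a saturated carbon bearing two methyl groups. In the ethoxy member, with `C#COCC`, it is an oxygen, which carries an ethyl group in turn.

Within the ring group, look at where the other atoms stand. The 2-thienyl ring has sulfur next to the carbon that bears the alkyne, and the 2-pyridyl ring has nitrogen in that same place. The 3-pyridyl ring has one carbon between that carbon and its nitrogen. The 4-fluorophenyl ring is all carbon, and its fluorine stands opposite the carbon that bears the alkyne.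

Now the questions are open. How high is the barrier in each member? Which quantity moves with it: the energy of the whole reaction, the charge on C1, or the way the two new bonds have grown at the transition state? We take them one at a time.

One convention comes first: unless something else is named, barriers are counted from the separated molecules and given in electronic energy, in the gas phase, at ωB97M-V/def2-TZVP//B3LYP-D3(BJ)/def2-SVP. For the climb itself, the calculation places the members in rising order of the barrier in electronic energy above the separated molecules at ωB97M-V/def2-TZVP//B3LYP-D3(BJ)/def2-SVP in the gas phase: the 2-pyridyl member, 4.6 kcal/mol; the 3-pyridyl member, 6.3 kcal/mol, and the ethoxy member, 6.9 kcal/mol, and the 2-thienyl member, 7.0 kcal/mol, and the 4-fluorophenyl member, 7.0 kcal/mol, about the same; the isopropyl member, 8.2 kcal/mol. The members span a range of 3.6 kcal/mol between the lowest and the highest value of the barrier in electronic energy above the separated molecules at ωB97M-V/def2-TZVP//B3LYP-D3(BJ)/def2-SVP in the gas phase in the series.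

The whole reaction is the next quantity to look at. The calculation has the members in rising order of the reaction energy in electronic energy between the separate, relaxed molecules of the two sides at ωB97M-V/def2-TZVP//B3LYP-D3(BJ)/def2-SVP in the gas phase: the ethoxy member, -106.6 kcal/mol; the 2-pyridyl member, -98.9 kcal/mol; the 2-thienyl member, -96.8 kcal/mol, and the 3-pyridyl member, -96.2 kcal/mol, and the isopropyl member, -95.9 kcal/mol, and the 4-fluorophenyl member, -95.8 kcal/mol, about the same.

Does the reaction energy go along with the barrier here?

Among the six members, in five of the six pairs that differ in both, the lower barrier in electronic energy above the separated molecules at ωB97M-V/def2-TZVP//B3LYP-D3(BJ)/def2-SVP in the gas phase goes with the lower reaction energy between the separate, relaxed molecules of the two sides, in the other one with the higher; in three further pairs the barrier differs though the reaction energy does not.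

Turn now to the alkyne carbon that bears the varying group. Two terms need fixing for what comes next: by bond order is meant the Wiberg bond order in the IAO basis, by charge the IAO charge, at B3LYP-D3(BJ)/def2-SVP. What does C1 look like in each member at the outset? The computed values stand in rising order of the charge on C1 at the reactant end of the path: the 2-thienyl member, -0.03 e, and the 3-pyridyl member, -0.03 e, and the 2-pyridyl member, -0.02 e, and the 4-fluorophenyl member, -0.02 e, and the isopropyl member, -0.02 e, about the same; the ethoxy member, 0.16 e. Set beside the climbs above, across the series the barrier in electronic energy above the separated molecules at ωB97M-V/def2-TZVP//B3LYP-D3(BJ)/def2-SVP in the gas phase shows no usable straight-line relation with the charge on C1 at the reactant end of the path.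

That leaves the transition state itself. How far have the new bonds come when the top of the climb is reached? The transition state is early in all six members. Take the isopropyl member bond by bond: in the calculation, C3-C1 has covered 19% of the way to its product bond order at the transition state of the isopropyl member, and C4-C5 has covered 20% of the way to its product bond order. At the transition state of the isopropyl member, C4-C5 and C3-C1 are about equally far along. Now take the member with oxygen on C1: C3-C1 has covered 20% of the way to its product bond order at the transition state of the ethoxy member, and C4-C5 has covered 15% of the way to its product bond order.

How evenly do the two bonds change across the series? The saddle point of the isopropyl member has a synchronicity of 0.96 at the transition state of the isopropyl member, and that of the ethoxy member has a synchronicity of 0.85 at the transition state of the ethoxy member. For the two pyridyl members the computed structures carry a synchronicity of 0.88 at the transition state of the 2-pyridyl member and a synchronicity of 0.82 at the transition state of the 3-pyridyl member. Then come a synchronicity of 0.83 at the transition state of the 2-thienyl member and a synchronicity of 0.85 at the transition state of the 4-fluorophenyl member.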